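`[CH2:6]=[CH:5][CH:9]=[CH2:3].c1cc(C[CH:1]=[O:8])ccn1`

What does a chlorine on C3 do to the barrier of this ring closure?

Let us take it slowly and begin with the drawing: `[CH2:6]=[CH:5][CH:9]=[CH2:3].c1cc(C[CH:1]=[O:8])ccn1>>c1cc(C[C@@H:1]2[CH2:6][CH:5]=[CH:9][CH2:3][O:8]2)ccn1`. The two ends of the diene `[CH2:6]=[CH:5][CH:9]=[CH2:3]` are C6 and C3, with C5 and C9 between them. The aldehyde `[O:8]=[CH:1]Cc1ccncc1` has its carbonyl carbon at C1 and its oxygen at O8, and C1 carries a methylene link to a pyridine ring. C6-C1 and C3-O8 form, and these two new bonds close a six-membered ring. As that ring closes, C5-C9 rises to a double bond and C5-C6, C3-C9 and C1-O8 drop to single bonds.

Now the one change. The chloro member has the diene `[CH2:6]=[CH:5]/[CH:9]=[CH:3]/Cl`, with a chlorine in place of a hydrogen on C3. That carbon is itself an atom that gains a bond, the one to O8.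

Here is what a forecaster reasoned from the structures alone. It thought the aldehyde would be a weak partner for the diene. It reasoned that the reaction would be governed by the diene donating electron density to the carbonyl group. It expected chlorine to pull density away from the diene and from C3 in particular. That should raise the barrier of the chloro member. It also thought that oxygen lone pairs feeding into the carbon-chlorine bond would offset part of this. The forecaster concluded that the hydrogen member would have the lower barrier, and that the loss of donor ability would outweigh the oxygen effect.

Unless the sentence names something else, read every energy as electronic energy at ωB97M-V/def2-TZVP on geometries from B3LYP-D3(BJ)/def2-SVP in the gas phase and every barrier as measured from the separated molecules. The blind forecast that the hydrogen member would have the lower barrier does not hold: the barrier in electronic energy above the separated molecules at ωB97M-V/def2-TZVP//B3LYP-D3(BJ)/def2-SVP in the gas phase for the hydrogen member, 23.7 kcal/mol, is higher than that for the chloro member, 21.9 kcal/mol. As for the size of the gap, the blind forecast of 1.5 kcal/mol for the gap by which the hydrogen member would lie below the other, both barriers taken in electronic energy above the separated molecules at ωB97M-V/def2-TZVP//B3LYP-D3(BJ)/def2-SVP in the gas phase, came out 3.3 kcal/mol too large. Set side by side, the barrier in electronic energy above the separated molecules at ωB97M-V/def2-TZVP//B3LYP-D3(BJ)/def2-SVP in the gas phase of the chloro member lies 1.8 kcal/mol below that of the hydrogen member.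

The transition states come next. By bond order is meant the Wiberg bond order in the IAO basis, by charge the IAO charge, at B3LYP-D3(BJ)/def2-SVP. The chlorine stands on C3. The bond to ask about next is C3-O8. At the carbon end, the charge on C3 at the transition state of the hydrogen member, -0.13 e, is more negative than that at the transition state of the chloro member, -0.03 e. At the oxygen end, the calculation has O8 with a charge of -0.46 e at the transition state of the hydrogen member, beside O8 with a charge of -0.48 e at the transition state of the chloro member.

Turning to C6 and C1, the two members are about the same in the mean share of their change in bond order that the two forming bonds have made, the charge on C6 and the charge on C1, all at the transition state.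

How evenly do the two bonds change? The synchronicity at the transition state of the chloro member, 0.65, is smaller than that at the transition state of the hydrogen member, 0.83. Within the member that carries the chlorine, C6-C1 is further along than C3-O8 at the transition state of the chloro member.

At the end of the step, the reaction energy in electronic energy between the separate, relaxed molecules of the two sides at ωB97M-V/def2-TZVP//B3LYP-D3(BJ)/def2-SVP in the gas phase for the hydrogen member, -29.3 kcal/mol, and that for the chloro member, -30.2 kcal/mol, are about the same.

Finally, the barrier in electronic energy above the separated molecules at B3LYP-D3(BJ)/def2-SVP in the gas phase for the chloro member, 15.4 kcal/mol, is lower than that for the hydrogen member, 17.4 kcal/mol.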